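Two fluorine atoms sit on the carbene carbon, and a quaternary carbon sits next to the inner alkyne carbon in the reaction `[F:6][C:3][F:4].CC(C)(C1OCCO1)[C:2]#[CH:9]>>CC(C)(C1OCCO1)[C:2]1=[CH:9][C@:3]1([F:6])[F:4]`. The step drawn here, read from left to right, is an addition of a singlet carbene to an alkyne (a cyclopropene forms). The carbene is difluorocarbene: its carbon, C3, carries F4 and F6, has two bonds and no formal charge, and bears no hydrogen. The alkyne is terminal. Its triple bond joins C9, which bears the one hydrogen, to C2, which bears the quaternary carbon. That quaternary carbon holds two methyl groups and a dioxolane ring, a five-membered ring of two oxygen atoms and three carbons, attached through the acetal carbon that lies between the two oxygen atoms. The two ends of the triple bond therefore differ: C9 has a hydrogen as its substituent and C2 a carbon. No heteroatom is attached to C2 or C9, and each oxygen atom lies three bonds from C2. Two bonds form in this step, C3-C9 and C3-C2, and both start from the same carbene carbon. The C2-C9 triple bond of the alkyne is a double bond in the product. No bond of the methyl groups or of the dioxolane ring changes. The product holds a three-membered ring of C2, C3 and C9 with the double bond inside the ring; C3 is its saturated carbon and bears F4 and F6, C9 bears its hydrogen, and C2 bears the quaternary carbon. Barriers from the separated molecules, in electronic energy, in the gas phase, on geometries optimised at B3LYP-D3(BJ)/def2-SVP. This step's barrier is 9.6 kcal/mol at B3LYP/def2-SVP and 5.3 kcal/mol at B3LYP-D3(BJ)/def2-SVP: it moves by -4.3 kcal/mol. The class's own record, 46 steps computed alike: a median move of -4.8 kcal/mol, eight of ten from -5.2 kcal/mol to -3.8 kcal/mol: this step lies inside that span. What to allow for on a next step of this class computed alike: 1.0 kcal/mol around the barrier at B3LYP/def2-SVP with the class's median added, as in eight of ten or more of these steps. On this step itself 9.6 kcal/mol with the median added gives 4.8 kcal/mol, 0.5 kcal/mol from the 5.3 kcal/mol at B3LYP-D3(BJ)/def2-SVP: within that allowance; without the median added the miss is 4.3 kcal/mol; this step is itself among the 46 steps counted.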